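The (methoxycarbonyl)methyl member is `COC(=O)C[N+:2]([B-:8](Cl)(Cl)[CH2:7][CH:5]=[CH2:6])=[CH2:1]>>COC(=O)C[N:2]([B:8](Cl)Cl)[CH2:1][CH2:6][CH:5]=[CH2:7]`, and the tert-butyl member is `CC(C)(C)[N+:2]([B-:8](Cl)(Cl)[CH2:7][CH:5]=[CH2:6])=[CH2:1]>>CC(C)(C)[N:2]([B:8](Cl)Cl)[CH2:1][CH2:6][CH:5]=[CH2:7]`.

As drawn, from left to right, either reaction is a transfer of the allyl group from boron to the imine carbon within the adduct of an allylborane with an imine, over a ring of six, giving an aminoborane.

The single change between the two structures is the group on N2: a methylene carbon bearing an ester group in the (methoxycarbonyl)methyl member, and a quaternary carbon bearing three methyl groups in the tert-butyl member. Everything else is the same in both reactants. N2 carries a formal positive charge, is double-bonded to the methylene carbon C1 and is single-bonded to B8. B8 carries a formal negative charge, two chlorine atoms and the allyl group, attached through C7; within that group C7 is bonded to C5, and C5 is double-bonded to the terminal carbon C6. In both reactions C6-C1 forms and C7-B8 breaks. C5-C6 drops to a single bond, C5-C7 rises to a double bond and N2-C1 drops to a single bond. The varied group stands on N2, an atom next to both C1, where the new bond forms, and B8, where a bond breaks. In each product N2 and B8 are free of formal charge; N2 keeps its group and is bonded to B8 and C1, B8 keeps both chlorine atoms, and C1 begins a four-carbon chain running through C6 and C5 to a terminal double bond at C7.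

Which barrier is the lower is said only for gaps over 1.0 kcal/mol; each structure is the one optimised at B3LYP-D3(BJ)/def2-SVP, whatever the level of its energy; both members' barriers are counted from the reactant at its lowest located minimum; electronic energy and the gas phase apply to every barrier here. The members are compared by their boat transition states, and the chair ones are left out. At M06-2X/def2-TZVP the calculation gives 15.6 kcal/mol for the (methoxycarbonyl)methyl member and 20.3 kcal/mol for the tert-butyl member: the (methoxycarbonyl)methyl member has the lower barrier, by 4.7 kcal/mol. The (methoxycarbonyl)methyl member's barrier stands at 16.5 kcal/mol and the tert-butyl member's at 21.1 kcal/mol at ωB97M-V/def2-TZVP, a gap of 4.6 kcal/mol with the (methoxycarbonyl)methyl member as the lower. Between M06-2X/def2-TZVP and ωB97M-V/def2-TZVP the two barriers move by +0.9 kcal/mol (the (methoxycarbonyl)methyl member) and +0.8 kcal/mol (the tert-butyl member); the gap, the tert-butyl member's barrier less the (methoxycarbonyl)methyl member's, goes from +4.7 kcal/mol to +4.6 kcal/mol: a move of 0.1 kcal/mol. Over 182 counted pairs, made of 134 reactions of this class, barriers move by 0.9 kcal/mol in the median, gaps by 0.2 kcal/mol, each taken without its sign; in eight of ten pairs the gap moves by 0.4 kcal/mol at most; of the 130 pairs whose gap is called at M06-2X/def2-TZVP, the order at ωB97M-V/def2-TZVP is the same in 127, the reverse in none and too close to call in 3; the class's count takes in this pair too. As for a further pair of this class, carry the gap over from M06-2X/def2-TZVP to ωB97M-V/def2-TZVP unchanged and allow 0.4 kcal/mol, which covers eight cases of ten; a barrier by itself moves by 0.9 kcal/mol in the median, at least twice as far as a gap (0.2 kcal/mol); these numbers leave aside how near either level comes to the truth. The gap of this pair moves by 0.1 kcal/mol, which lies within the 0.4 kcal/mol that covers eight cases of ten; the pair's order holds: the (methoxycarbonyl)methyl member has the lower barrier at M06-2X/def2-TZVP and at ωB97M-V/def2-TZVP.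

How often such an estimate holds was counted on some computed cases of the class; for further cases it may hold less often.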